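The starting molecule is a urea that carries a butenyl group on one of its nitrogen atoms; in the product the same alkenyl carbon sits on oxygen, and an imine nitrogen with one hydrogen stands where the carbonyl group was.

`C/C=[C:6](/C)[NH:8][C:3](N)=[O:2]>>[H]/[N:8]=[C:3](\N)[O:2]/[C:6](C)=C\C`

As drawn, C6-O2 forms and C6-N8 breaks. The reacting atoms form a ring of four atoms at the transition state.

Reactant end of the path, transition state, product end: in that order, the Wiberg orders (IAO basis, at B3LYP-D3(BJ)/def2-SVP) of the bonds that change: C6-O2 0.00, 0.47, 0.94; C6-N8 1.04, 0.45, 0.00; C3-N8 1.10, 1.46, 1.75; C3-O2 1.67, 1.27, 1.01.

C6-O2 joins the alkenyl carbon to the former carbonyl oxygen, and C6-N8 is the link of that carbon to the urea nitrogen. C6-O2 and C6-N8 make up 50% and 50% of the stretching of the two forming and breaking bonds in the transition state's imaginary mode (717i cm-1): about even shares.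

In e, and once more in the order reactant end of the path, transition state, product end, the labelled atoms bear these IAO charges, at B3LYP-D3(BJ)/def2-SVP: C6 0.10, 0.25, 0.20; N8 -0.35, -0.50, -0.56; C3 0.50, 0.48, 0.44; O2 -0.51, -0.47, -0.34.

N8 is the nitrogen that bears one hydrogen and stands between the alkenyl carbon and the carbonyl carbon of the urea. In the calculation, on the way to the transition state N8 has become more negative by 0.15 e: the largest such shift among the labelled atoms.

C6 is the alkene carbon that holds a methyl group and is doubly bonded to the neighbouring carbon of the butenyl chain. By the computed charges, on the way to the transition state C6 has become more positive by 0.15 e: the largest such shift among the labelled atoms.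

Summed without regard to sign, the charge on the labelled atoms is larger at the transition state than at either end of the path.

The Wiberg orders of an atom's own changing bonds, summed at the reactant end of the path, then at the transition state, then at the product end: N8 (C6-N8 and C3-N8): 2.14, 1.91, 1.75, with a value at the transition state that is neither its lowest nor its highest by as much as 0.10; C6 (C6-O2 and C6-N8): 1.04, 0.92, 0.94, with a value at the transition state that is neither its lowest nor its highest by as much as 0.10.

For the passage of the alkenyl carbon C6 from nitrogen to oxygen the calculation gives a barrier of 65.7 kcal/mol in electronic energy above the minimum at the reactant end of the path at ωB97M-V/def2-TZVP//B3LYP-D3(BJ)/def2-SVP in the gas phase.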